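At the reactant end of the path I have two separate molecules, and the new bonds are still to be made. Here is the whole step as drawn, with the reacting atoms labelled: `CC(C)(C)[C:2]#[N+:8][N-:7]C.CO[CH:3]=[CH2:1]>>CO[C@H:3]1[C:2](C(C)(C)C)=[N:8][N:7](C)[CH2:1]1`. The step drawn here, read from left to right, is a 1,3-dipolar cycloaddition of a nitrile imine to an alkene.

Take the left-hand partner first. It reads as a short chain: a tert-butyl group on C2, C2 joined by a triple bond to N8, N8 joined to N7, and a methyl group on N7. N8 carries a formal plus charge and N7 a formal minus charge. In the other partner, C3 carries a methoxy group and one hydrogen, and a double bond links it to C1, a methylene end.

Now the right-hand side of the arrow. Two bonds form, C2-C3 and N7-C1. The ring they close holds five atoms: C2, C3, C1, N7 and N8. C3-C1 drops to a single bond, and C2-N8 drops to a double bond. Both formal charges are gone from the drawing, while the tert-butyl group stays on C2, the methyl group on N7 and the methoxy group on C3.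

What I want from the calculation is where the crest of this path lies, how high it is and what the step gives back. As to the numbers, unless the sentence names something else, read every energy as electronic energy at B3LYP-D3(BJ)/def2-SVP in the gas phase and every barrier as measured from the complex of the two partners. By bond order is meant the Wiberg bond order in the IAO basis.

The pairs to watch are C2 with C3 and N7 with C1. At 4% of the stretch of the path in which the bonds change, the electronic energy at B3LYP-D3(BJ)/def2-SVP in the gas phase is 6.4 kcal/mol above the complex of the two partners, with C2-C3 at 2.61 Å (bond order 0.06), N7-C1 at 2.70 Å (0.06).

Where does the transition state lie? 38% of the stretch of the path in which the bonds change lies before the transition state.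

What do C2-C3 and N7-C1 look like at that crest? At 38% of the stretch of the path in which the bonds change, the electronic energy at B3LYP-D3(BJ)/def2-SVP in the gas phase is 11.8 kcal/mol above the complex of the two partners, with C2-C3 at 2.27 Å (bond order 0.28), N7-C1 at 2.34 Å (0.26).

How far have the forming bonds come by then? Early or late is judged here by the bond orders: on average the two forming bonds have come 28% of their way at the transition state (early under 40%, late over 60%), which makes it early; the place on the way, in per cent of the stretch, is a second measure.

And how high is that crest? The computed climb comes out as an 11.8 kcal/mol barrier at B3LYP-D3(BJ)/def2-SVP in the gas phase, in electronic energy, above the complex of the two partners, set beside a 14.2 kcal/mol barrier at ωB97M-V/def2-TZVP//B3LYP-D3(BJ)/def2-SVP in the gas phase, in electronic energy, above the complex of the two partners. Along the path the bonds change in one stage.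

Now the same two pairs again, C2 with C3 and N7 with C1, on the product side of the crest. At 99% of the stretch of the path in which the bonds change, the electronic energy at B3LYP-D3(BJ)/def2-SVP in the gas phase is 38.0 kcal/mol below the complex of the two partners, with C2-C3 at 1.63 Å (bond order 0.92), N7-C1 at 1.63 Å (0.92). The path goes on beyond the point at 99% of that stretch: the energy there is still 15.7 kcal/mol above the minimum at the product end of the path. The calculation gives a reaction energy of -53.7 kcal/mol at B3LYP-D3(BJ)/def2-SVP in the gas phase, in electronic energy, between the minima at the two ends of the path.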